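At the reactant end of the path there are two separate molecules, and the reaction as drawn is `CC(C)/[CH:9]=[S+:4]/[O-:7].C/[CH:1]=[CH:3]/CC#N>>CC(C)[C@H:9]1[S:4][O:7][C@H:1](C)[C@H:3]1CC#N`.

As drawn, from left to right, this step is a 1,3-dipolar cycloaddition of a sulfine (a thiocarbonyl oxide) to an alkene. This sulfine has two forms, and this step starts from the one with the larger group on carbon across from the oxygen; its barrier and reaction energy count from that form alone.

Take the sulfine. C9 carries a hydrogen and the isopropyl group and is drawn with a double bond to S4, which holds the formal positive charge. S4 is bonded to O7, which holds the formal negative charge. The dipole therefore has C9 and O7 at its two ends and S4 as its middle atom.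

Now the alkene. C1 carries the methyl group, C3 carries a methylene bearing the cyano group, and a double bond joins the two atoms, with the two groups drawn trans.

On the right of the arrow, C9-C3 forms and O7-C1 forms, so two bonds form and a ring of five atoms closes, running C9, S4, O7, C1, C3. C9-S4 drops to a single bond, and C3-C1 drops to a single bond. The formal charges on S4 and O7 are gone from the drawn product, which has stereocentres at C9, C1 and C3. The path followed here is exo, with the methyl group as the reference.

Energies and bond orders come next. What follows is electronic energy at B3LYP-D3(BJ)/def2-SVP in the gas phase, with each barrier counted from the complex of the two partners, wherever nothing else is named. The bond orders are of Wiberg's kind, in the IAO basis and the charges are IAO charges.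

How far apart are C9 and C3, and O7 and C1, at a point on the climb? At 24% of the stretch of the path in which the bonds change, the electronic energy at B3LYP-D3(BJ)/def2-SVP in the gas phase is 11.0 kcal/mol above the complex of the two partners, with C9-C3 at 2.47 Å (bond order 0.15), O7-C1 at 2.40 Å (0.12).

Where does the transition state lie on that stretch? 46% of the stretch of the path in which the bonds change lies before the transition state.

What lengths do C9-C3 and O7-C1 have at that place? At 46% of the stretch of the path in which the bonds change, the electronic energy at B3LYP-D3(BJ)/def2-SVP in the gas phase is 14.6 kcal/mol above the complex of the two partners, with C9-C3 at 2.21 Å (bond order 0.39), O7-C1 at 2.18 Å (0.31).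

How high is the saddle point? The calculation gives a barrier of 14.6 kcal/mol in electronic energy above the complex of the two partners at B3LYP-D3(BJ)/def2-SVP in the gas phase. Beside it stands a barrier of 22.7 kcal/mol in electronic energy above the complex of the two partners at ωB97M-V/def2-TZVP//B3LYP-D3(BJ)/def2-SVP in the gas phase.

How far have the bond changes come at the transition state? Judged by how far the bond changes have come at the transition state, 35% on average (under 40% early, over 60% late), the transition state is early; the per cent of the stretch says where it lies on the way, which is another measure. Along the path the bonds change in one stage.

How long are C9-C3 and O7-C1 on the far side of the barrier? At 99% of the stretch of the path in which the bonds change, the electronic energy at B3LYP-D3(BJ)/def2-SVP in the gas phase is 23.9 kcal/mol below the complex of the two partners, with C9-C3 at 1.65 Å (bond order 0.95), O7-C1 at 1.57 Å (0.87). At 99% of that stretch the path is not yet at its end: the energy there lies 11.2 kcal/mol above the minimum at the product end of the path. The step has a reaction energy of -35.1 kcal/mol in electronic energy between the minima at the two ends of the path at B3LYP-D3(BJ)/def2-SVP in the gas phase. A basis as small as def2-SVP describes oxidised sulfur poorly. With the geometries unchanged, a better level, ωB97M-V/def2-TZVP, gives this step a reaction energy of -30.0 kcal/mol.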